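`N#CC[N:7]=[N+:3]=[N-:1].CC(=O)O[CH:9]=[C:5](C)C`

Let us start with the ring of five atoms in which the bonds change: N1, N3 and N7 from the azide, C9 and C5 from the alkene. On the board we have the azide `N#CC[N:7]=[N+:3]=[N-:1]` and the enol acetate `CC(=O)O[CH:9]=[C:5](C)C`. N7 carries the cyanomethyl group, C9 carries the acetoxy group, and C5 carries two methyl groups. N7-C9 forms and N1-C5 forms, and C9-C5 and N7-N3 each drop to a single bond. What comes out is `CC(=O)O[C@@H:9]1[N:7](CC#N)[N:3]=[N:1][C:5]1(C)C`, a ring as drawn of three nitrogens and two carbons.

Now, how high is the saddle point? And which number do we mean when we ask that? We need a convention before we write anything down: unless something else is named, an energy here is an electronic energy at ωB97M-V/def2-TZVP on geometries from B3LYP-D3(BJ)/def2-SVP in the gas phase, and a barrier is counted from the separated molecules. For this cycloaddition the calculation finds a barrier of 15.6 kcal/mol in electronic energy above the separated molecules at ωB97M-V/def2-TZVP//B3LYP-D3(BJ)/def2-SVP in the gas phase.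

That is the bare electronic figure, and we walk on from there through the kinds of energy. Zero-point energy is the vibrational energy that a molecule keeps even in its ground vibrational state. With that term included we write a barrier of 16.9 kcal/mol in electronic energy with zero-point energy above the separated molecules at ωB97M-V/def2-TZVP//B3LYP-D3(BJ)/def2-SVP in the gas phase. The next entry on the board is a barrier of 16.1 kcal/mol in enthalpy above the separated molecules at ωB97M-V/def2-TZVP//B3LYP-D3(BJ)/def2-SVP in the gas phase. What does the free energy do to it? The same saddle point now carries a barrier of 31.5 kcal/mol in free energy (harmonic, 1 atm) above the separated molecules at ωB97M-V/def2-TZVP//B3LYP-D3(BJ)/def2-SVP in the gas phase. On the step between these kinds, going from electronic energy to free energy (harmonic, 1 atm) at B3LYP-D3(BJ)/def2-SVP in the gas phase raises the barrier, counted from the separated molecules, by 15.9 kcal/mol. Treating the low modes differently, we obtain a barrier of 31.4 kcal/mol in free energy (low modes after Grimme, 1 atm) above the separated molecules at ωB97M-V/def2-TZVP//B3LYP-D3(BJ)/def2-SVP in the gas phase. Changing the standard state as well, we arrive at a barrier of 29.5 kcal/mol in free energy (low modes after Grimme, 1 M) above the separated molecules at ωB97M-V/def2-TZVP//B3LYP-D3(BJ)/def2-SVP in the gas phase.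

So far every entry shares one zero. From where else can we count? The two partners form a complex on their way in, and that complex is a starting point of its own. Counting from it, we have a barrier of 23.7 kcal/mol in electronic energy above the complex of the two partners at ωB97M-V/def2-TZVP//B3LYP-D3(BJ)/def2-SVP in the gas phase. In free energy the computed value from that same zero is a barrier of 26.4 kcal/mol in free energy (low modes after Grimme, 1 M) above the complex of the two partners at ωB97M-V/def2-TZVP//B3LYP-D3(BJ)/def2-SVP in the gas phase. How far apart do the two zeros lie on the geometry level itself? There, counted from the complex of the two partners the barrier in electronic energy at B3LYP-D3(BJ)/def2-SVP in the gas phase is 10.7 kcal/mol higher than counted from the separated molecules. The depth of the complex is no sharp number here: in a double-zeta basis close partners borrow each other's basis functions, and that lowers both the complex and the transition state by a few kcal/mol against the separated molecules.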